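`C[C:5]#[N+:1][N-:6][C:3](c1ccc(F)cc1)=[CH2:7]`

One bond has to be made, C5-C7; the bonds drawn in the reactant all stay, though several change their drawn order. The step as drawn is `C[C:5]#[N+:1][N-:6][C:3](c1ccc(F)cc1)=[CH2:7]>>C[C:5]1=[N:1][N:6]=[C:3](c2ccc(F)cc2)[CH2:7]1`. As drawn, from left to right, this step is a 1,5-electrocyclisation of an N-vinyl nitrile imine.

In the reactant, C3 carries the fluorophenyl group and is doubly bonded to C7, a methylene end. N6 links C3 to N1, and N1 is triple-bonded to C5, which carries a methyl group. The formal charges sit side by side, positive on N1 and negative on N6. The atoms C5, N1, N6, C3 and C7 form an open chain with C5 and C7 at its ends. The new bond joins these two ends, so a ring closes. The product has a five-membered ring of three carbon atoms and two nitrogen atoms, and it carries no formal charges.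

Closing the ring reorganises the drawn bonds along the chain. C3-C7 drops to a single bond. N6-C3 rises to a double bond. C5-N1 is drawn triple in the reactant and double in the product. C7 keeps its two hydrogens, and the methyl and fluorophenyl groups stay where they are. What the drawing leaves open is the energy of this reorganisation and the place along the path at which it happens.

For the discussion, what follows is electronic energy at B3LYP-D3(BJ)/def2-SVP in the gas phase wherever nothing else is named, with each barrier counted from the minimum at the reactant end of the path. The bond orders are of Wiberg's kind, in the IAO basis.

How high is the barrier to closing C5-C7? The climb comes out as a 16.8 kcal/mol barrier in electronic energy above the minimum at the reactant end of the path at B3LYP-D3(BJ)/def2-SVP in the gas phase. Beside it stands a 13.8 kcal/mol barrier in electronic energy above the minimum at the reactant end of the path at ωB97M-V/def2-TZVP//B3LYP-D3(BJ)/def2-SVP in the gas phase.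

Where does the transition state lie? The transition state comes at 28% of the stretch of the path in which the bonds change. How far has the bond change come there? Judged by how far the bond change has come at the transition state, 25% (under 40% early, over 60% late), the transition state is early; the per cent of the stretch says where it lies on the way, which is another measure. The path runs in one stage.

The bond to watch along the path is the new one, C5-C7. At 26% of the stretch of the path in which the bonds change the electronic energy at B3LYP-D3(BJ)/def2-SVP in the gas phase is 16.8 kcal/mol above the minimum at the reactant end of the path, with C5-C7 at 2.43 Å (bond order 0.29).

Where along the stretch does C5-C7 reach the midpoint of its change? C5-C7 is half changed at 47% of the stretch of the path in which the bonds change.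

The atoms to look at next are again C5 and C7. At 98% of the stretch of the path in which the bonds change the electronic energy at B3LYP-D3(BJ)/def2-SVP in the gas phase is 26.1 kcal/mol below the minimum at the reactant end of the path, with C5-C7 at 1.67 Å (bond order 0.95). At 98% of that stretch the path is not yet at its end: the energy there lies 15.6 kcal/mol above the minimum at the product end of the path. The calculation gives a -41.7 kcal/mol reaction energy in electronic energy between the minima at the two ends of the path at B3LYP-D3(BJ)/def2-SVP in the gas phase. B3LYP-D3(BJ)/def2-SVP puts this step's reaction energy too high: on the same geometries ωB97M-V/def2-TZVP gives -52.1 kcal/mol.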